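`Cl[C:8]#[N+:5][N-:9]c1ccccc1.c1cc(C[C:4]#[CH:2])co1>>Cl[c:8]1[n:5][n:9](-c2ccccc2)[cH:2][c:4]1Cc1ccoc1`

`Cl[C:8]#[N+:5][N-:9]c1ccccc1.CCOC[C:4]#[CH:2]>>CCOC[c:4]1[c:8](Cl)[n:5][n:9](-c2ccccc2)[cH:2]1`

The two reactions shown share their class: either one, taken from left to right as drawn, is a 1,3-dipolar cycloaddition of a nitrile imine to an alkyne.

Same in both: one partner is the nitrile imine, with chlorine on C8, C8 triple-bonded to N5, N5 joined to N9 and a phenyl ring on N9. It carries a formal plus on N5 and a formal minus on N9. The other partner has the same reacting end in both members, a terminal alkyne: C2 carries the hydrogen, C4 carries a methylene.

So the left-hand side is two molecules. The right-hand side is one molecule, with a five-membered ring of two nitrogens and three carbons. Going round the ring: C8, N5, N9, C2, C4.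

For both reactions, C8-C4 and N9-C2 are the new bonds, and they close that ring. No pair of atoms joined on the left comes apart on the right. C8-N5 and C4-C2 are drawn triple on the left and are ring bonds on the right, so those two triple bonds are gone. The formal charges on N5 and N9 are gone too.

The one changed group hangs on the methylene at C4. In the 3-furyl member it is the 3-furyl group, joined to the methylene through a ring carbon. In the ethoxy member it is the ethoxy group, joined through its oxygen. On the left-hand side the group stands one atom away from C4, an alkyne carbon. On the right-hand side it stands one atom away from C4, now a ring carbon between C8 and C2.

The level B3LYP-D3(BJ)/def2-SVP and the gas phase are common to the four reaction energies; a difference of 1.0 kcal/mol or less is too close to call; above that, the lower reaction energy is the more negative or less positive one; a reaction energy is, for both members, the difference between the separate, relaxed molecules of the two sides, left-hand side subtracted from right-hand side; the same structures, optimised at B3LYP-D3(BJ)/def2-SVP, are used for both kinds of energy, and the harmonic frequencies come from that level; in the free energies the temperature is 298.15 K and each molecule is an ideal gas at 1 atm; both reactions join two molecules into one; the entropy lost with the free motion of two molecules enters only the free energy, with a plus sign.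

Taken in electronic energy, the reaction energy is -114.4 kcal/mol in the 3-furyl member's case and -115.1 kcal/mol in the ethoxy member's: a difference of 0.7 kcal/mol, too close to call.

The reaction energies in free energy are -94.9 kcal/mol (the 3-furyl member) and -97.0 kcal/mol (the ethoxy member); the two differ by 2.1 kcal/mol, with the ethoxy member the lower.

The ethoxy member's reaction energy less the 3-furyl member's equals the energy of an exchange on paper, in which the ethoxy member's reaction runs forwards and the 3-furyl member's backwards.

From electronic energy to free energy, +19.5 kcal/mol is the shift of the 3-furyl member's reaction energy and +18.1 kcal/mol that of the ethoxy member's; the difference between the two changes by 1.4 kcal/mol, from -0.7 kcal/mol to -2.1 kcal/mol.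

The count for this class covers 114 pairs built from 136 reactions: this change of the kind of energy shifts a reaction energy by 19.5 kcal/mol and the difference within a pair by 0.4 kcal/mol, median sizes; in eight pairs out of ten the difference changes by at most 1.0 kcal/mol; of 87 pairs with a lower member in electronic energy, that member is still the lower in free energy in 83, the other one in 1, and the call is too close in 3; the pairs counted for the class include this pair.

If a pair is a new one of this class, no correction is applied: the difference in electronic energy is taken over in free energy, and eight times out of ten that misses by 1.0 kcal/mol or less; the lower member stays the lower in 83 of 87 pairs that can be ranked; one reaction energy alone shifts by 19.5 kcal/mol in the median, at least double the 0.4 kcal/mol of a difference; the 1.0 kcal/mol reflects how the differences scatter, not how accurate the harmonic treatment is.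

This pair's own difference changes by 1.4 kcal/mol between the two settings, outside the rule's 1.0 kcal/mol; and a ranking is possible in free energy (the ethoxy member lower) but not in electronic energy.

How often such an estimate holds was counted on some computed cases of the class; for further cases it may hold less often.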